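What can the forecaster see on the board? It sees the structures, the bonds that change, the level and the medium; of the calculation's numbers it sees none. Here is the step: `C1C[N+:2]([O-:7])=[CH:8]C1.C/[CH:4]=[CH:1]/C(F)(F)F>>C[C@H:4]1[O:7][N:2]2CCC[C@@H:8]2[C@@H:1]1C(F)(F)F`. The step drawn here, read from left to right, is a 1,3-dipolar cycloaddition of a nitrone to an alkene. Partner A is `[O-:7][N+:2]1=[CH:8]CCC1`, which bears N2, O7 and C8, and partner B is `C/[CH:4]=[CH:1]/C(F)(F)F`, which bears C1 and C4.

Let us read the drawing first. N2 sits in a five-membered ring with C8, and O7 hangs on N2. C1 carries the trifluoromethyl group and C4 carries the methyl group. C8-C1 forms and O7-C4 forms, so a new five-membered ring closes through C8, N2, O7, C4 and C1. The product is a bicycle whose two rings share the bond C8-N2.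

The forecaster mistook C8 for the nucleophilic end of the dipole, which in a nitrone is the oxygen, and reasoned that C1 should feel the strongly electron-withdrawing trifluoromethyl group. It thought that O7 would be the more electron-rich end and, probably wrongly, that C4 would be the less electrophilic carbon because of its methyl group; a trifluoromethyl group usually makes the far alkene carbon, here C4, the more electrophilic one. The forecaster concluded that C8-C1 should be the shorter forming bond at the saddle point and O7-C4 the longer.

For the barrier, the forecaster reasoned that two molecules combining would lose translational and rotational freedom and that this would raise the climb. It thought that the internal alkene with its methyl group should add to the cost and that the reorganization of the bonds should add to it as well. The trifluoromethyl group was thought to lower the orbital gap. The forecaster concluded that these terms should balance at one definite free-energy barrier above the separated molecules. The forecaster inferred that the transition state should be central since both bonds should be partly formed and the reaction should be fairly exothermic.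

Now we turn to the calculation. The setting, unless another is named: free energy (low modes after Grimme, 1 atm), ωB97M-V/def2-TZVP//B3LYP-D3(BJ)/def2-SVP, the gas phase, with a barrier measured from the separated molecules. The step as a whole carries a -14.9 kcal/mol reaction energy at ωB97M-V/def2-TZVP//B3LYP-D3(BJ)/def2-SVP in the gas phase, in free energy (low modes after Grimme, 1 atm), between the separate, relaxed molecules of the two sides. The frontier orbitals come next: the gap from the HOMO of partner A to the LUMO of partner B at B3LYP-D3(BJ)/def2-SVP, 5.2 eV, is smaller than the gap from the HOMO of partner B to the LUMO of partner A at B3LYP-D3(BJ)/def2-SVP, 7.4 eV. What does it cost to bend the two molecules into shape for the saddle point? The electronic distortion energy of partner A at B3LYP-D3(BJ)/def2-SVP in the gas phase, 15.3 kcal/mol, and that of partner B, 14.9 kcal/mol, are about the same. The 15.3 kcal/mol of electronic energy to distort partner A, the 14.9 kcal/mol of electronic energy to distort partner B and the electronic interaction energy of -28.0 kcal/mol between them add up to the barrier of 2.2 kcal/mol in electronic energy above the separated molecules at B3LYP-D3(BJ)/def2-SVP in the gas phase. Back on the home setting, the climb comes out as a 24.0 kcal/mol barrier at ωB97M-V/def2-TZVP//B3LYP-D3(BJ)/def2-SVP in the gas phase, in free energy (low modes after Grimme, 1 atm), above the separated molecules. The blind forecast of 27.0 kcal/mol for the barrier in free energy (low modes after Grimme, 1 atm) above the separated molecules at ωB97M-V/def2-TZVP//B3LYP-D3(BJ)/def2-SVP in the gas phase lies 3.0 kcal/mol over the calculated value.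

Let us draw the saddle point itself. The optimised structure has C8-C1 at 2.21 Å at the transition state. The forecast of 2.20 Å for C8-C1 is 0.01 Å shorter than the calculated value and counts as a hit. The other forming bond shows O7-C4 at 1.96 Å. For this carbon-oxygen bond, the forecast of 2.30 Å for O7-C4 is 0.34 Å longer than the calculated value. The guess that C8-C1 would be the shorter forming bond at the saddle point does not hold. The finished ring carries C8-C1 at 1.57 Å at the product end of the path and O7-C4 at 1.44 Å.

How far have the bonds come at the saddle point? The bond orders are of Wiberg's kind, in the IAO basis and the charges are IAO charges, at B3LYP-D3(BJ)/def2-SVP. The bond order of C8-C1 at the transition state, 0.39, and that of O7-C4, 0.43, are about the same. The existing bonds of the two partners show a C8-N2 bond order of 1.34 at the transition state, an O7-N2 bond order of 1.19 and a C1-C4 bond order of 1.40. Which way does charge go? Partner A has given up 0.07 e of charge at the transition state, and partner B has taken up 0.07 e of charge at the transition state. We write the progress of the new bonds on the board: C8-C1 has covered 40% of the way to its product bond order at the transition state, and O7-C4 has covered 45% of the way to its product bond order. At the transition state, O7-C4 and C8-C1 are about equally far along, with a synchronicity of 0.94 at the transition state. The path runs in one stage. The two forming bonds have made 43% of their change in bond order on average at the transition state. The blind forecast that the transition state would be central holds: the saddle point is central.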